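`COC[C@:2]1(c2ccccc2)[CH2:3][C:7](=O)[O:6]1`

The bonds that have to break are C3-C2 and O6-C7, in `COC[C@:2]1(c2ccccc2)[CH2:3][C:7](=O)[O:6]1>>COC[C:2](c1ccccc1)=[O:6].O=[C:7]=[CH2:3]`.

As drawn, from left to right, this step is a [2+2] cycloreversion of a beta-lactone to a ketene and a carbonyl compound.

What does the reactant look like around those bonds? It is a four-membered ring of C2, C3, C7 and O6. C3 is a methylene carbon between C2 and C7, and C7 carries the carbonyl oxygen outside the ring. C3-C2 and O6-C7 share no atom: they stand opposite each other in the ring.

What sits at C2? This carbon is the stereocentre of the drawing, and it bears a phenyl group and a methoxymethyl group besides its ring bonds to C3 and O6.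

What do the two fragments become? C2 and O6 stay joined, and C2-O6 rises to a double bond. This gives the ketone, with C2 as its carbonyl carbon between the phenyl and methoxymethyl groups, and the stereocentre is gone. C3 and C7 stay joined as well, and C3-C7 rises to a double bond. This gives ketene, with C7 doubly bonded to C3 and to its oxygen.

Barriers are heights above the reactant at its lowest located minimum; no structure was relaxed in a solvent model: each such model acts on the gas-phase geometries as they are; one level serves throughout, B3LYP-D3(BJ)/def2-SVP, and the energies are electronic.

The barrier of this step is 48.5 kcal/mol in a conductor-like polarizable continuum model of acetonitrile, 49.1 kcal/mol in the SMD (solvation model based on density) continuum model of acetonitrile, a shift of +0.6 kcal/mol with the change of model.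

In the class as counted, 167 steps, the median of the shifts is +0.5 kcal/mol, and +0.3 kcal/mol to +0.8 kcal/mol is the span of eight in ten; this step is one of the counted; it lies within that span.

Should a further step of the class come up, the estimate of the barrier in the SMD model of acetonitrile is the value in the conductor-like model of acetonitrile plus 0.5 kcal/mol; that estimate has a margin of 0.3 kcal/mol (so far does the span reach from its median); no error of a continuum model is in that margin, only the spread of the shift; more than half of the median shift is margin here (0.3 kcal/mol of 0.5 kcal/mol): the direction carries to a further step, the size much less so.

For the step at hand, 48.5 kcal/mol plus 0.5 kcal/mol gives 49.0 kcal/mol; computed in the SMD model of acetonitrile, the barrier is 49.1 kcal/mol, a distance of 0.1 kcal/mol, inside the margin; with nothing added the gap would be 0.6 kcal/mol.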